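Let us put the step on the board: `CCn1c2c(nc1)c(cn[n:2]2)-c1cc(-c2cnn(C)c2)c(cc1)F.[CH3:4][Cl:8]>>c12c(n(cn2)CC)[n+:2]([CH3:4])ncc1-c1ccc(c(c1)-c1cn(C)nc1)F.[Cl-:8]`.

The forecaster thought first of charge. It reasoned that two neutral partners must give a cation and an anion here. The transition state would have to pay for that separation of charge, and only the attraction between the fragments and the polarisability of the substrate would ease the bill.

As drawn, the step is a halide displacement at carbon by a pyridine-type ring nitrogen.

The forecaster judged N2 to be a pyridazine-type nitrogen with its lone pair in the ring plane. It reasoned that the neighbouring ring nitrogen would raise the nucleophilicity slightly by lone-pair repulsion, and that the same atom would also withdraw electron density. The fused imidazole ring should donate electron density. The conjugated biaryl framework should spread out around the positive charge. Both effects should lower the barrier relative to a small amine. The forecaster expected the ethyl group beside N2 to hinder the incoming methyl group a little. It argued that the small methyl carbon would keep that penalty down. The forecaster assumed an added free-energy cost for bringing the two separated molecules together. At the saddle point it expected C4-Cl8 to be stretched beyond its normal length, and it expected N2-C4 to be longer than a finished bond.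

Now we turn to the calculation. Throughout, gas-phase free energy (298 K, 1 atm, Grimme's treatment of low modes) is meant, measured from the isolated molecules, unless noted. The neural network potential OrbMol v2 provided both energies and geometries.

How high is the step? It comes out with a 43.7 kcal/mol barrier. The blind guess of 36.0 kcal/mol for the barrier lay 7.7 kcal/mol too low. The path began from a single starting conformer.

For the bonds and the partners, Wiberg bond orders and charges are from GFN2-xTB. Looking at the two partners, the substrate has given up charge at the saddle point, and the chloromethane has taken up charge at the saddle point. How far have the two bonds changed at the transition state? We find an N2-C4 bond order of 0.46 in the transition state, beside a C4-Cl8 bond order of 0.44.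

Now the lengths. N2-C4 is the bond that forms. The computed structure shows an N2-C4 separation of 1.87 Å in the transition state. The guess of 1.95 Å for N2-C4 proved 0.08 Å too long. On the product side we read N2-C4 measuring 1.46 Å in the path's last minimum.

Across the methyl carbon, C4-Cl8 is the bond that breaks. The reactant side has a C4-Cl8 distance of 1.79 Å at the path's reactant end. Opposite it on our board stands C4-Cl8 measuring 2.37 Å in the transition structure. The forecast of 2.40 Å for C4-Cl8 came out 0.03 Å too long. The potential aims to copy ωB97M-V in def2-TZVPD.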